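Trust the drawing first, and only the drawing: in `C[Si:1](C)(C)[N:2](CC#N)[CH:9]=[O:3]>>C[Si:1](C)(C)[O:3]/[CH:9]=[N:2]/CC#N`, Si1 carries three methyl groups and is bonded to N2, N2 also bears a cyanomethyl group and C9, and C9 holds one hydrogen and a double bond to O3.

The step drawn here, read from left to right, is a 1,3-shift of a silyl group from nitrogen to oxygen.

On the right of the arrow, Si1 sits on O3, and the cyanomethyl group still sits on N2. C9 stays bonded to both N2 and O3. Si1-O3 forms and Si1-N2 breaks, N2-C9 rises to a double bond, and C9-O3 drops to a single bond. The drawing gives connections and nothing more.

What might one make of these connections without a calculation? The forecaster pictured silicon bridging N2 and O3, so the transition state should be central. It concluded that the formyl unit would reorganise with the migrating silicon in one stage. The forecaster reasoned that a strong forming bond and a comparatively weak breaking bond should put the change in Si1-O3 before the change in Si1-N2. The forecaster expected an easy shift with a barrier all the same, and it argued that the cyanomethyl group would ease departure from nitrogen.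

Each of these claims needs testing against the path. Unless something else is named, an energy here is an electronic energy at B3LYP-D3(BJ)/def2-SVP in the gas phase, and a barrier is counted from the minimum at the reactant end of the path. Likewise, bond orders are Wiberg bond orders in the IAO basis and charges are IAO charges.

Look at Si1 on the climb: how far off is O3, and how far off is N2? 25% into the stretch of the path in which the bonds change, the electronic energy at B3LYP-D3(BJ)/def2-SVP in the gas phase stands at 19.3 kcal/mol above the minimum at the reactant end of the path; Si1-O3 is 2.27 Å long (bond order 0.20), Si1-N2 is 1.96 Å long (0.58).

Where does the transition state lie? The transition state lies at 44% of the stretch of the path in which the bonds change. The blind forecast that the transition state would be central holds: judged by how far the bond changes have come at the transition state, 51% on average (under 40% early, over 60% late), the transition state is central; the per cent of the stretch says where it lies on the way, which is another measure.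

Does Si1 travel from N2 to O3 in one go, or does it stop on the way? The blind forecast that the path would run in one stage holds: the path runs in one stage.

And do Si1-O3 and Si1-N2 change together or one after the other? Si1-O3 is half changed at 40% of the stretch of the path in which the bonds change, and Si1-N2 is half changed at 48% of that stretch. The blind forecast that Si1-O3 would change before Si1-N2 along the path has the numbers leaning in its favour: they put Si1-O3 ahead, though not by enough on every measure for a firm call.

How high is the pass that Si1 has to cross? The calculation gives a barrier of 20.3 kcal/mol in electronic energy above the minimum at the reactant end of the path at ωB97M-V/def2-TZVP//B3LYP-D3(BJ)/def2-SVP in the gas phase. Beside it stands a barrier of 23.0 kcal/mol in electronic energy above the minimum at the reactant end of the path at B3LYP-D3(BJ)/def2-SVP in the gas phase. The blind forecast of 24.0 kcal/mol for the barrier in electronic energy above the minimum at the reactant end of the path at B3LYP-D3(BJ)/def2-SVP in the gas phase was 1.0 kcal/mol too high, which counts as a hit.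

Past the saddle point, what still links Si1 to O3 and to N2? 100% into the stretch of the path in which the bonds change, the electronic energy at B3LYP-D3(BJ)/def2-SVP in the gas phase stands at 9.6 kcal/mol above the minimum at the reactant end of the path; Si1-O3 is 1.77 Å long (bond order 0.65), Si1-N2 is 2.69 Å long (0.07).

The point at 100% of that stretch is not the path's end: its energy stands 5.5 kcal/mol above the minimum at the product end of the path. For the whole step, the calculation finds a reaction energy in electronic energy between the minima at the two ends of the path at B3LYP-D3(BJ)/def2-SVP in the gas phase that comes to 4.1 kcal/mol.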